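`C=C/[CH:8]=[N+:4](/C)[O-:5].C/[CH:1]=[CH:2]/C=O>>C=C[C@@H:8]1[N:4](C)[O:5][C@H:2](C=O)[C@H:1]1C`

`C=C/[CH:8]=[N+:4](/C)[O-:5].C/[CH:1]=[CH:2]/[N+](=O)[O-]>>C=C[C@@H:8]1[N:4](C)[O:5][C@H:2]([N+](=O)[O-])[C@H:1]1C`

As drawn, from left to right, either reaction is a 1,3-dipolar cycloaddition of a nitrone to an alkene.

The formyl member and the nitro member share one dipole, the same nitrone. Its C8-N4 double bond carries a vinyl group on C8, and N4 bears a methyl group as well as O5, with a formal positive charge on N4 and a formal negative charge on O5. The alkene partners also have a common frame: C1 and C2 are joined by a double bond, and C1 bears a methyl group. Two bonds form in each reaction, C8-C1 and O5-C2. C8-N4 drops to a single bond, and C1-C2 drops to a single bond. The one group that is changed stands on C2: a formyl group, attached through its carbon, in the formyl member, and a nitro group, attached through its nitrogen, in the nitro member. C2 is itself a reacting atom, the one that receives the new bond from O5, so the varied group sits directly on an atom that gains a bond. Each product is a five-membered ring of C8, N4, O5, C2 and C1, with the formal charges on N4 and O5 gone. The vinyl group and both methyl groups stay on their atoms, and the varied group stays on C2.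

Electronic energy and the level B3LYP-D3(BJ)/def2-SVP apply to every barrier here; a gap is called only where it is larger than 1.0 kcal/mol; each structure is the one optimised in the gas phase, with the solvent model added by a single-point calculation; the two barriers have the same kind of zero: the separated molecules.

The barriers in the gas phase are 11.4 kcal/mol for the formyl member and 10.3 kcal/mol for the nitro member; between the two lies a gap of 1.1 kcal/mol, the nitro member being the lower.

In a conductor-like polarizable continuum model of toluene one finds a barrier of 13.1 kcal/mol for the formyl member and of 11.6 kcal/mol for the nitro member; between the two lies a gap of 1.5 kcal/mol, the nitro member being the lower.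

Set against the gas phase, the conductor-like model of toluene moves the formyl member's barrier by +1.7 kcal/mol and the nitro member's by +1.3 kcal/mol; the gap, the nitro member's barrier less the formyl member's, goes from -1.1 kcal/mol to -1.5 kcal/mol: a move of 0.4 kcal/mol.

Across 348 counted pairs of 443 reactions in this class, barriers move by 1.7 kcal/mol in the median, gaps by 0.3 kcal/mol, each taken without its sign; in eight of ten pairs the gap moves by 0.5 kcal/mol at most; the order that is called in the gas phase, in 252 pairs, stands in the conductor-like model of toluene in 236, is turned round in none and is too close to call in 16; the class's count takes in this pair too.

Should a further pair of this class come up, what the gap is in the gas phase serves as the estimate in the conductor-like model of toluene, and eight of ten stay within 0.5 kcal/mol of that; the barriers themselves move at least twice as far: 1.7 kcal/mol in the median against 0.3 kcal/mol; these numbers leave aside how near the continuum model comes to the truth.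

For this pair the gap's move is 0.4 kcal/mol: within the 0.5 kcal/mol that covers eight cases of ten; the order of the two holds, with the nitro member the lower in the gas phase as in the conductor-like model of toluene.

How often such an estimate holds was counted on some computed cases of the class; for further cases it may hold less often.

Each member's transition state is the exo one; the endo paths are not compared here.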